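The question is what the step `C/[N+:5]([CH2-:7])=[CH:9]/C#N.CN(C)[CH:3]=[CH2:2]>>CN(C)[C@@H:3]1[CH2:7][N:5](C)[C@@H:9](C#N)[CH2:2]1` does to its two molecules at the reacting atoms. In the ylide `[CH2-:7]/[N+:5](C)=[CH:9]\C#N`, C9 carries a cyano group and one hydrogen, C7 is a methylene end, and N5 between them bears a methyl group. In the alkene `[CH2:2]=[CH:3]N(C)C`, C3 carries a dimethylamino group and one hydrogen, and C2 is a methylene end. The step drawn here, read from left to right, is a 1,3-dipolar cycloaddition of an azomethine ylide to an alkene. The product `CN(C)[C@H:3]1[CH2:2][C@H:9](C#N)[N:5](C)[CH2:7]1` is a saturated five-membered ring of four carbons and one nitrogen, with a methyl group on that nitrogen. Two bonds form: C9-C2 and C7-C3. C2-C3 drops to a single bond. The double bond drawn between N5 and C9 is gone, that link being single in the product, and the formal charges of the ylide, plus on N5 and minus on C7, are gone with it. Going round the ring from N5, the atoms run C7, C3, C2, C9. C3 and C9 each keep one hydrogen and are the two stereocentres drawn, while C7 and C2 are ring methylene groups. By reaction energy is meant the difference between the separate, relaxed molecules of the two sides; the comparison is of electronic energies in the gas phase; both levels are run on one set of geometries, from B3LYP-D3(BJ)/def2-SVP. This step's reaction energy reads -50.3 kcal/mol at B3LYP-D3(BJ)/def2-SVP and -44.0 kcal/mol at B3LYP-D3(BJ)/def2-TZVP: the reaction energy shifts by +6.3 kcal/mol. In this class, with 449 steps counted, the median shift is +6.7 kcal/mol, with eight of ten between +5.9 kcal/mol and +8.0 kcal/mol; this step is among those counted and lies inside that span. For a further step in this class, the class's rule gives that step's reaction energy at B3LYP-D3(BJ)/def2-TZVP as the one at B3LYP-D3(BJ)/def2-SVP plus 6.7 kcal/mol, usually to within 1.3 kcal/mol (how far that span reaches from its median); that margin is on the change of level alone. On this step: -50.3 kcal/mol plus 6.7 kcal/mol gives -43.6 kcal/mol; the value computed at B3LYP-D3(BJ)/def2-TZVP is -44.0 kcal/mol, a gap of 0.4 kcal/mol, inside the margin.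

How often such an estimate holds was counted on some computed cases of the class; for further cases it may hold less often.

On the same geometries the more reliable ωB97M-V/def2-TZVP gives this step a reaction energy of -58.3 kcal/mol.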